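The bonds to make and to break, by atom label, come straight off the drawing: `COc1ccc([S@@:6](=O)[O:3][CH2:5][C:1]#[CH:9])cc1>>COc1ccc([S@:6](=O)([CH:9]=[C:1]=[CH2:5])=[O:3])cc1`. As drawn, from left to right, this step is a [2,3] rearrangement of a propargyl sulfinate to an allenyl sulfone. C9-S6 is the new bond on the product side, and C5-O3 is gone. On the left stands the sulfinate ester. Its S6 carries an aryl ring, one oxygen drawn double, and O3 by a single bond. The aryl ring is a benzene ring with a methoxy group para to S6. O3 links on to the methylene carbon C5, and C5 is bonded to C1 of a carbon-carbon triple bond. The other end of that triple bond, C9, is a terminal carbon with one hydrogen. On the right stands the sulfone, where S6 holds C9, the aryl ring and two oxygens, each drawn double. O3-S6 rises to a double bond. The three carbons now form an allene chain attached to sulfur through C9, which bears one hydrogen. C9-C1 is drawn triple on the left and double on the right. C1, the middle carbon of the chain, bears no hydrogen. C1-C5 rises to a double bond. C5 is a methylene end with two hydrogens and carries no oxygen. Only the level of the energy changes: the geometries are those of B3LYP-D3(BJ)/def2-SVP; the comparison is of electronic energies in the gas phase; by reaction energy is meant the difference between the reactant and the product, each at its lowest located minimum. For this step the calculation gives a reaction energy of -12.2 kcal/mol at M06-2X/def2-TZVP and of -14.9 kcal/mol at ωB97M-V/def2-TZVP; that is a shift of -2.7 kcal/mol. Within the class, over 78 counted steps, the shift has its median at -3.1 kcal/mol; -3.6 kcal/mol to -2.5 kcal/mol holds eight of ten; this step, one of those counted, lies inside that span. For a further step in this class, take 3.1 kcal/mol off its reaction energy at M06-2X/def2-TZVP to estimate the one at ωB97M-V/def2-TZVP; the margin is 0.6 kcal/mol (how far the span above reaches from its median); that margin is on the change of level alone. For this step the rule yields -12.2 kcal/mol less 3.1 kcal/mol, that is -15.3 kcal/mol, where ωB97M-V/def2-TZVP gives -14.9 kcal/mol, a gap of 0.4 kcal/mol, inside the margin.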